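Look at what is drawn: `CC[C:5](C)=[N+:2]=[N-:8].C[C:3]#[C:1]C1OCCO1>>CC[C@:5]1(C)[N:2]=[N:8][C:1](C2OCCO2)=[C:3]1C`. What sits on C5? An ethyl group and a methyl group, and C5 is bonded to N2, which carries N8 at the end of the chain. And on the alkyne? C3 bears a methyl group, while C1 bears a five-membered ring with two oxygen atoms, attached through the ring carbon that stands between those oxygens. Which bonds must form? C5-C3 and N8-C1, and with them a five-membered ring closes.

As drawn, from left to right, this step is a 1,3-dipolar cycloaddition of a diazo compound to an alkyne.

Where does the geometry come from? The saddle point and the minima on both sides were optimised at B3LYP-D3(BJ)/def2-SVP in the gas phase, and every other level is a single point on those geometries. You now have two open questions. How high is the barrier, and how far does that number differ from level to level?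

For the energies that come now, unless something else is named, an energy here is an electronic energy at B3LYP-D3(BJ)/def2-SVP in the gas phase and a barrier is counted from the complex of the two partners. Take the shifts before the barriers. Begin with the level that keeps the basis set of the geometry's own level: set against B3LYP-D3(BJ)/def2-SVP, B3LYP/def2-SVP//B3LYP-D3(BJ)/def2-SVP raises the barrier, counted from the complex of the two partners, by 3.4 kcal/mol; both barriers are in electronic energy in the gas phase. Next comes a level with another basis set, and here set against B3LYP-D3(BJ)/def2-SVP, B3LYP/6-31G(d)//B3LYP-D3(BJ)/def2-SVP raises the barrier, counted from the complex of the two partners, by 1.8 kcal/mol (this shift includes the effect of dropping the dispersion correction); both barriers are in electronic energy in the gas phase. What about a different functional and basis set at once? In that case, set against B3LYP-D3(BJ)/def2-SVP, ωB97M-V/def2-TZVP//B3LYP-D3(BJ)/def2-SVP moves the barrier, counted from the complex of the two partners, by 0.3 kcal/mol: the two values count as about the same; both barriers are in electronic energy in the gas phase.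

And the barriers themselves? The calculation gives a barrier that comes to 16.9 kcal/mol in electronic energy above the complex of the two partners at B3LYP-D3(BJ)/def2-SVP in the gas phase. In the same order, you then meet a barrier that comes to 20.3 kcal/mol in electronic energy above the complex of the two partners at B3LYP/def2-SVP//B3LYP-D3(BJ)/def2-SVP in the gas phase. After it stands a barrier that comes to 18.7 kcal/mol in electronic energy above the complex of the two partners at B3LYP/6-31G(d)//B3LYP-D3(BJ)/def2-SVP in the gas phase. A further level enters now, with a barrier that comes to 15.9 kcal/mol in electronic energy above the complex of the two partners at PBE0-D3(BJ)/def2-SVP//B3LYP-D3(BJ)/def2-SVP in the gas phase. Closing the row is a barrier that comes to 17.2 kcal/mol in electronic energy above the complex of the two partners at ωB97M-V/def2-TZVP//B3LYP-D3(BJ)/def2-SVP in the gas phase.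

Now the reaction energies, level by level in that order. For the geometry's own level, the computed step has a reaction energy of -51.0 kcal/mol in electronic energy between the minima at the two ends of the path at B3LYP-D3(BJ)/def2-SVP in the gas phase. Beside it you can set a reaction energy of -46.5 kcal/mol in electronic energy between the minima at the two ends of the path at B3LYP/def2-SVP//B3LYP-D3(BJ)/def2-SVP in the gas phase. Then comes a reaction energy of -49.5 kcal/mol in electronic energy between the minima at the two ends of the path at B3LYP/6-31G(d)//B3LYP-D3(BJ)/def2-SVP in the gas phase. The remaining two are a reaction energy of -59.9 kcal/mol in electronic energy between the minima at the two ends of the path at PBE0-D3(BJ)/def2-SVP//B3LYP-D3(BJ)/def2-SVP in the gas phase and a reaction energy of -57.0 kcal/mol in electronic energy between the minima at the two ends of the path at ωB97M-V/def2-TZVP//B3LYP-D3(BJ)/def2-SVP in the gas phase.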